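Which groups sit on the reacting atoms, and which sit beside them? In `N#CC/[C:6]([CH3:2])=[CH:5]/[CH:1]=[O:9]>>N#CC[C:6](=[CH2:2])/[CH:5]=[CH:1]\[OH:9]` the hydrogen H2 starts on C2, a methyl carbon bound to C6. C6 also carries a methylene that bears the cyano group, and it has a double bond to C5. C5 is joined to C1, the aldehyde carbon, and O9 is the carbonyl oxygen on C1. C5 and C1 each carry one hydrogen of their own.

The step drawn here, read from left to right, is a [1,5] sigmatropic shift of hydrogen from a methyl group, cis to the carbonyl group, to the oxygen of an enone or enal, giving a dienol.

What has to change for that? H2-O9 forms and H2-C2 breaks. C2-C6 rises to a double bond, and C5-C1 rises to a double bond. C6-C5 drops to a single bond, and C1-O9 drops to a single bond.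

A sceptic wants to know what stands behind any barrier quoted for this step. At which level was the geometry found? How high is the saddle point there? What becomes of that number at other levels, on the same geometries? And where does the product stand against the reactant at each of them?

What follows is electronic energy at B3LYP-D3(BJ)/def2-SVP in the gas phase, with each barrier counted from the reactant at its lowest located minimum, wherever nothing else is named. The saddle point and the minima on both sides were optimised at B3LYP-D3(BJ)/def2-SVP, and each of the other levels is a single point on those geometries.

Take the shifts one level at a time, and begin with the first single point. Set against B3LYP-D3(BJ)/def2-SVP, B3LYP/6-31G(d)//B3LYP-D3(BJ)/def2-SVP raises the barrier, counted from the reactant at its lowest located minimum, by 3.9 kcal/mol; both barriers are in electronic energy in the gas phase. Next comes another functional on the same basis set. Set against B3LYP-D3(BJ)/def2-SVP, M06-2X/6-31G(d)//B3LYP-D3(BJ)/def2-SVP raises the barrier, counted from the reactant at its lowest located minimum, by 5.1 kcal/mol; both barriers are in electronic energy in the gas phase. Now that functional stays and the basis set changes. Set against B3LYP-D3(BJ)/def2-SVP, M06-2X/6-311+G(d,p)//B3LYP-D3(BJ)/def2-SVP raises the barrier, counted from the reactant at its lowest located minimum, by 2.6 kcal/mol; both barriers are in electronic energy in the gas phase. One more basis set remains to test with it. Set against B3LYP-D3(BJ)/def2-SVP, M06-2X/def2-TZVP//B3LYP-D3(BJ)/def2-SVP raises the barrier, counted from the reactant at its lowest located minimum, by 2.2 kcal/mol; both barriers are in electronic energy in the gas phase. The last level brings a third functional, on the basis set just used. Set against B3LYP-D3(BJ)/def2-SVP, ωB97X-D/def2-TZVP//B3LYP-D3(BJ)/def2-SVP raises the barrier, counted from the reactant at its lowest located minimum, by 2.8 kcal/mol; both barriers are in electronic energy in the gas phase.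

What, then, are the barriers themselves? The reference for every shift is a barrier of 27.5 kcal/mol in electronic energy above the reactant at its lowest located minimum at B3LYP-D3(BJ)/def2-SVP in the gas phase. The first single point gives the step a barrier of 31.4 kcal/mol in electronic energy above the reactant at its lowest located minimum at B3LYP/6-31G(d)//B3LYP-D3(BJ)/def2-SVP in the gas phase. The second assigns it a barrier of 32.6 kcal/mol in electronic energy above the reactant at its lowest located minimum at M06-2X/6-31G(d)//B3LYP-D3(BJ)/def2-SVP in the gas phase. From the third comes a barrier of 30.1 kcal/mol in electronic energy above the reactant at its lowest located minimum at M06-2X/6-311+G(d,p)//B3LYP-D3(BJ)/def2-SVP in the gas phase. The fourth yields a barrier of 29.7 kcal/mol in electronic energy above the reactant at its lowest located minimum at M06-2X/def2-TZVP//B3LYP-D3(BJ)/def2-SVP in the gas phase. The fifth closes the series with a barrier of 30.3 kcal/mol in electronic energy above the reactant at its lowest located minimum at ωB97X-D/def2-TZVP//B3LYP-D3(BJ)/def2-SVP in the gas phase.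

That leaves the product, `C=C(/C=C\O)CC#N`, with its hydrogen now on the oxygen. How does it stand against the reactant? The geometry's own level gives a 10.0 kcal/mol reaction energy in electronic energy between the reactant and the product, each at its lowest located minimum at B3LYP-D3(BJ)/def2-SVP in the gas phase. In the same order of levels, the first single point gives a 14.6 kcal/mol reaction energy in electronic energy between the reactant and the product, each at its lowest located minimum at B3LYP/6-31G(d)//B3LYP-D3(BJ)/def2-SVP in the gas phase. The second gives a 12.6 kcal/mol reaction energy in electronic energy between the reactant and the product, each at its lowest located minimum at M06-2X/6-31G(d)//B3LYP-D3(BJ)/def2-SVP in the gas phase. The third gives a 7.3 kcal/mol reaction energy in electronic energy between the reactant and the product, each at its lowest located minimum at M06-2X/6-311+G(d,p)//B3LYP-D3(BJ)/def2-SVP in the gas phase. The fourth gives a 6.9 kcal/mol reaction energy in electronic energy between the reactant and the product, each at its lowest located minimum at M06-2X/def2-TZVP//B3LYP-D3(BJ)/def2-SVP in the gas phase. The fifth gives a 9.8 kcal/mol reaction energy in electronic energy between the reactant and the product, each at its lowest located minimum at ωB97X-D/def2-TZVP//B3LYP-D3(BJ)/def2-SVP in the gas phase.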